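Let us put on the board what the forecaster could see, and what not. It could see the two structures, `C1O[C@H]1[C@@H:1]1[O:5][CH2:7]1` going to `C1O[C@H]1[C-:1]=[O+:5][CH3:7]`, the bonds that change, and the method; it saw no number from the calculation. We read the same drawing. C1 is a carbon of a three-membered ring with O5 and C7, it carries H1, and it is attached to a second three-membered ring that takes no part. In this step C7-C1 breaks and the ring opens. C1-H1 breaks and C7-H1 forms. C7 ends as a methyl group on O5, and C1 is left with two neighbours only. The three reacting atoms, C1, H1 and C7, make a ring of three at the saddle point.

Now the reasoning from the drawing alone. The forecaster reasoned that the step is the reverse of a carbene inserting into a methyl carbon-hydrogen bond. It reasoned that such insertions run downhill over small barriers, so that the step as written should be strongly uphill. The transition state should then sit close to the carbene product, it thought. The forecaster judged that donation from O5 would be the only real support for the bare C1. The neighbouring ring was expected to help hardly at all. In the forecaster's view, opening the ring would repay only a part of what two sigma bonds cost. The barrier was therefore expected to be the uphill energy plus a small extra. From the product-like picture, the forecaster inferred that C7-C1 should already be stretched beyond a bonded value. It expected H1 to bridge the two carbons, and it expected H1 to stand closer to C7.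

We turn to the calculation, geometry before energy. The ring bond starts from a C7-C1 distance of 1.47 Å at the reactant end of the path, and the migrating hydrogen from a C1-H1 distance of 1.10 Å. At the saddle point the calculation gives 1.23 Å for C7-H1 and 1.45 Å for C1-H1 and 1.84 Å for C7-C1 at the transition state. For the electronic side we need a convention: bond orders are Wiberg bond orders in the IAO basis and charges are IAO charges. With that, on average the three forming and breaking bonds stand at 62% of their change in bond order at the transition state. The calculation also finds that along the path the bonds change in one stage. The mode that carries the molecule over the top has a single imaginary frequency of 750i cm-1, and of the stretching of the three forming and breaking bonds in the imaginary mode, C1-H1 makes up 70%.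

For the energies, the level is B3LYP-D3(BJ)/def2-SVP in the gas phase and the energies are given in electronic energy, unless something else is named; a barrier is counted from the minimum at the reactant end of the path. The climb comes out as a barrier of 76.2 kcal/mol in electronic energy above the minimum at the reactant end of the path at B3LYP-D3(BJ)/def2-SVP in the gas phase. The far side of the path lies at a reaction energy of 43.3 kcal/mol in electronic energy between the minima at the two ends of the path at B3LYP-D3(BJ)/def2-SVP in the gas phase. At this level the barrier exceeds the uphill energy by more than the small extra that the forecaster expected.

Now we go through the guesses one at a time. On the height: the blind forecast of 78.0 kcal/mol for the barrier in electronic energy above the minimum at the reactant end of the path at B3LYP-D3(BJ)/def2-SVP in the gas phase came out 1.8 kcal/mol too high, which counts as a hit. On where the saddle point lies: the blind forecast that the transition state would be late holds: the transition state is late. On the new bond to hydrogen: the blind forecast of 1.35 Å for C7-H1 at the transition state came out 0.12 Å too long, which counts as a hit. On the opening ring bond: the forecast of 2.05 Å for C7-C1 came out 0.21 Å too long.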